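Which bonds have to be made and which broken, and between which labelled atoms, in `O=c1o[cH:6][cH:3][cH:5][cH:9]1.O=C/[CH:8]=[CH:7]/Cl>>O=C[C@H:8]1[C@@H:9]2C(=O)O[C@@H:6]([CH:3]=[CH:5]2)[C@@H:7]1Cl`?

The step drawn here, read from left to right, is a Diels-Alder reaction of a 2-pyrone with an alkene. The new bonds are C9-C8 and C6-C7, both between carbons. C8-C7 drops to a single bond, as do C9-C5 and C3-C6 in the ring, and C5-C3 rises to a double bond. Nothing in the drawing breaks outright.

What are the two molecules on the left? `O=c1[cH:9][cH:5][cH:3][cH:6]o1` is a six-membered ring of five carbons and one oxygen. Its ring oxygen is bonded to C6 and to a carbonyl carbon, and that carbonyl carbon is bonded to C9. `O=C/[CH:8]=[CH:7]/Cl` is an open-chain alkene with its two substituents trans across C8-C7 as drawn.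

What is the molecule on the right? `O=C[C@@H:8]1[C@@H:7](Cl)[C@@H:6]2[CH:3]=[CH:5][C@H:9]1C(=O)O2` is one bicyclic molecule with C6 and C9 as bridgeheads. Three bridges of two atoms each join them: the ester group, C3 and C5, and C7 and C8.

What sits at the reacting atoms? C8 carries the aldehyde group and C7 the chlorine atom, and each of the four reacting atoms carries one hydrogen. The chlorine-bearing C7 ends bonded to C6, the carbon that holds the ring oxygen. The aldehyde-bearing C8 ends bonded to C9, the carbon beside the carbonyl carbon.

The comparison is of electronic energies in the gas phase; each reaction energy is taken between the separate, relaxed molecules of the two sides; the geometries come from B3LYP-D3(BJ)/def2-SVP and stay the same at both levels.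

This step's reaction energy is -23.5 kcal/mol at M06-2X/def2-TZVP and -27.7 kcal/mol at ωB97M-V/def2-TZVP; the shift is -4.2 kcal/mol.

Over 317 counted steps of this class, the median shift is -4.1 kcal/mol and eight of ten fall between -4.7 kcal/mol and -3.5 kcal/mol; this step is among those counted and lies inside that span.

For a further step of this class, its reaction energy at M06-2X/def2-TZVP less 4.1 kcal/mol stands for the one at ωB97M-V/def2-TZVP, allowing 0.6 kcal/mol (how far that span reaches from its median); the margin tells how well the one level can stand in for the other in this class, not how accurate either is.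

Worked on this step, -23.5 kcal/mol less 4.1 kcal/mol makes -27.6 kcal/mol, against -27.7 kcal/mol at ωB97M-V/def2-TZVP, a gap of 0.1 kcal/mol, inside the margin.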